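Bonds to make and break, as drawn in `C/[N:7]=[CH:1]/[O:3][c:4]1ccc(F)cn1>>C[N:7]([CH:1]=[O:3])[c:4]1ccc(F)cn1`: C4-N7 forms and C4-O3 breaks. The step drawn here, read from left to right, is a Chapman rearrangement.

The starting molecule `C/[N:7]=[CH:1]/[O:3][c:4]1ccc(F)cn1` is an imidate. Its carbon C1 carries one hydrogen, a double bond to the nitrogen N7 and a single bond to the oxygen O3. N7 carries a methyl group as its one substituent besides C1. O3 links C1 to C4, a ring carbon. The ring is a pyridine of six atoms, five carbons and one nitrogen. C4 is bonded directly to the ring nitrogen on one side. Counting from C4 the other way round, two carbons with hydrogen come next, then the carbon with the fluorine atom, across the ring from C4, then one more carbon with hydrogen, and then the ring nitrogen. The fluorine atom is the one substituent on the ring besides O3. The ring nitrogen carries no label and stands on none of the bonds that change.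

Besides the two bonds at C4, the chain between O3 and N7 changes as well: O3-C1 rises to a double bond and C1-N7 drops to a single bond, in the same step. The product `C[N:7]([CH:1]=[O:3])[c:4]1ccc(F)cn1` is a formamide. New in it are the bond from N7 to the ring and the carbonyl group at C1: N7 now bears three carbons, namely the methyl group, C1 and C4; C1 bears its hydrogen, N7 and a double bond to O3; and C4 bears N7 where O3 stood.

Both barriers count from the reactant at its lowest located minimum, at B3LYP-D3(BJ)/def2-SVP, with geometries and harmonic frequencies of that level, as an ideal gas at 298.15 K and 1 atm; in this class one molecule passes through the saddle point. From electronic to Gibbs free energy a barrier adds three changes: zero-point energy, thermal enthalpy, and entropy times minus the temperature. In electronic energy 41.1 kcal/mol, in free energy 39.8 kcal/mol: this reaction's correction comes to -1.3 kcal/mol. 127 reactions of the class are counted: their median correction is -1.0 kcal/mol, and four of five run from -1.7 kcal/mol to -0.5 kcal/mol; here it lies inside that range. What to try on a further reaction of the class: take off 1.0 kcal/mol, allow a margin of 0.7 kcal/mol; at least four cases in five stayed inside that. What the median correction gives here, 40.1 kcal/mol, misses the computed 39.8 kcal/mol by 0.3 kcal/mol: inside the margin.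

How often such an estimate holds was counted on some computed cases of the class; for further cases it may hold less often.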